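What has to be made in `C[N-:8][N+:9]#[C:7]C(F)(F)F.C[C:3]#[C:6]C(F)F>>C[n:8]1[n:9][c:7](C(F)(F)F)[c:3](C)[c:6]1C(F)F`? Two bonds form, C7-C3 and N8-C6, and as drawn none breaks. The step drawn here, read from left to right, is a 1,3-dipolar cycloaddition of a nitrile imine to an alkyne.

What do the drawn structures settle? In `C[N-:8][N+:9]#[C:7]C(F)(F)F`, N8 bears a methyl group and the formal negative charge, N9 bears the formal positive charge, and N9 is triply bound to C7, which carries the trifluoromethyl group. In `C[C:3]#[C:6]C(F)F`, C3 and C6 share the triple bond; C3 carries a methyl group and C6 a difluoromethyl group. The ring of the product holds five atoms: N8, N9, C7, C3 and C6.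

Nothing in these drawings tells how high the barrier stands, or how strongly that number depends on the level of theory. A sceptic asks next which structures any energy was taken on. The saddle point, where the reacting atoms form a ring of five atoms, and the minima on both sides were optimised at B3LYP-D3(BJ)/def2-SVP in the gas phase. Every other level here is a single point on those geometries. How high is the barrier at the level of the geometry? What number stands at B3LYP-D3(BJ)/6-31G(d), and what number at PBE0-D3(BJ)/def2-TZVP? How far does each lie from the first?

One convention comes first: unless the sentence names something else, read every energy as electronic energy at B3LYP-D3(BJ)/def2-SVP in the gas phase and every barrier as measured from the complex of the two partners. Reaching this saddle point takes a 9.2 kcal/mol barrier at B3LYP-D3(BJ)/def2-SVP in the gas phase, in electronic energy, above the complex of the two partners. A single point on the same structures yields an 8.0 kcal/mol barrier at B3LYP-D3(BJ)/6-31G(d)//B3LYP-D3(BJ)/def2-SVP in the gas phase, in electronic energy, above the complex of the two partners. The remaining single point returns a 10.0 kcal/mol barrier at PBE0-D3(BJ)/def2-TZVP//B3LYP-D3(BJ)/def2-SVP in the gas phase, in electronic energy, above the complex of the two partners.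

What of the two ends of the path? The same levels have to be asked again, in the same sequence. The calculation arrives at a -107.7 kcal/mol reaction energy at B3LYP-D3(BJ)/def2-SVP in the gas phase, in electronic energy, between the minima at the two ends of the path. The next single point brings a -107.6 kcal/mol reaction energy at B3LYP-D3(BJ)/6-31G(d)//B3LYP-D3(BJ)/def2-SVP in the gas phase, in electronic energy, between the minima at the two ends of the path. The remaining one brings a -111.9 kcal/mol reaction energy at PBE0-D3(BJ)/def2-TZVP//B3LYP-D3(BJ)/def2-SVP in the gas phase, in electronic energy, between the minima at the two ends of the path.

Back to the barrier: how large is each difference from the level of the geometry, and in which direction? Taking the levels in the sequence already used, going from B3LYP-D3(BJ)/def2-SVP to B3LYP-D3(BJ)/6-31G(d)//B3LYP-D3(BJ)/def2-SVP, in electronic energy in the gas phase, lowers the barrier, counted from the complex of the two partners, by 1.2 kcal/mol. For the remaining level, going from B3LYP-D3(BJ)/def2-SVP to PBE0-D3(BJ)/def2-TZVP//B3LYP-D3(BJ)/def2-SVP, in electronic energy in the gas phase, moves the barrier, counted from the complex of the two partners, by 0.8 kcal/mol: the two values count as about the same.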